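How do I read this step from its structures, and what happens to its barrier once it is corrected?

Take the drawn reaction, `[H]/[N:1]=[C:8](\C)N.C[CH2:9][CH:2]=O>>C[C@:8](N)([NH:1][CH:2]=O)[CH2:9]C`, and read the groups at its reacting atoms. One molecule is acetamidine: its central carbon C8 carries a methyl group and an amino group, and its double bond runs to N1, which bears one hydrogen. The other molecule is propanal: its aldehyde carbon C2 bears a hydrogen and a doubly bonded oxygen, and next to it stands C9, a methylene carbon with a methyl group on it. A carbon-carbon bond forms, a carbon-nitrogen bond forms, a carbon-carbon bond breaks and a carbon-nitrogen double bond becomes a single bond: this step and the other members of its class, steps that start from two molecules, taken from a public data set and computed anew, share this pattern of bonds. Of a structure only the changing bonds, and which of them have an atom in common, decide on membership; 10 non-hydrogen atoms is the largest member's size.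

Now put labels on those changes. C9-C8 forms, and this joins the methylene carbon of propanal to the central carbon of acetamidine. C2-N1 forms, and this joins the aldehyde carbon to the nitrogen of acetamidine. C9-C2 breaks, and C8-N1 drops to a single bond. At the saddle point the reacting atoms N1, C8, C9 and C2 form a ring of four atoms. In the product, C8 is a stereocentre bearing four different groups: methyl, amino, ethyl and N1, and N1 bears one hydrogen and the formyl group built on C2.

In this class two molecules meet at the saddle point; its barriers here are measured from the separated molecules, at B3LYP-D3(BJ)/def2-SVP, on that level's own geometries and harmonic frequencies, each gas ideal at 1 atm, 298.15 K. A Gibbs free energy of activation adds to the electronic barrier the changes in zero-point energy, thermal enthalpy and, times minus the temperature, entropy. The electronic barrier of this step, 53.7 kcal/mol, becomes 68.3 kcal/mol in free energy: the correction amounts to +14.6 kcal/mol. By itself the entropy term is +14.5 kcal/mol: two molecules that moved freely are one unit at the saddle point, and that motion is now vibration. 41 steps counted for the class: a median correction of +13.5 kcal/mol, four in five between +12.0 kcal/mol and +14.2 kcal/mol; this step's correction lies over that range. The rule to carry over: electronic barrier plus 13.5 kcal/mol gives the barrier in free energy, within 1.5 kcal/mol for at least four in five counted steps. For this step the sum is 67.2 kcal/mol, the computed barrier 68.3 kcal/mol: a gap of 1.1 kcal/mol, inside the margin; the margin is the longer of that range's two sides from the median, so a step beyond the end nearer the median can still lie inside it.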